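As someone who makes rings like these, I start with the drawings. The first is `CC(=O)/[CH:2]=[N+:8](/C)[O-:4].[CH:5]#[CH:9]>>CC(=O)[C@@H:2]1[N:8](C)[O:4][CH:9]=[CH:5]1`, and the second is `C/[N+:8]([O-:4])=[CH:2]/C1CC1.[CH:5]#[CH:9]>>C[N:8]1[O:4][CH:9]=[CH:5][C@H:2]1C1CC1`. On the left of each stands a nitrone: C2 is double-bonded to N8, N8 carries a methyl group, and O4 on N8 carries the negative charge. The partner is acetylene, with C5 and C9 at its two ends. Two bonds form, C2-C5 and O4-C9, and they close a five-membered ring. The C2-N8 double bond drops to a single bond, and the C5-C9 triple bond drops to a double bond. One thing differs between the two drawings: the group on C2 is acetyl in the first and cyclopropyl in the second. That group sits directly on an atom that takes part in a new bond.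

The forecaster reasoned that acetylene would offer little as either donor or acceptor. It thought that the nitrone would have to do the electronic work. It expected the acetyl group to pull electron density towards the carbonyl and to bring the nitrone's empty orbital closer to the filled orbital of the alkyne. It also reasoned that C2 would become more electrophilic. The cyclopropyl group was thought to be a weak donor that would raise the nitrone's filled orbital a little, and that gain should be small against the high empty orbital of acetylene. The forecaster concluded that the acetyl member would have the lower barrier, and it guessed a value for the gap.

What follows is electronic energy at ωB97M-V/def2-TZVP on geometries from B3LYP-D3(BJ)/def2-SVP in the gas phase, with each barrier counted from the separated molecules, wherever nothing else is named. On the two barriers, the blind forecast that the acetyl member would have the lower barrier holds: the barrier in electronic energy above the separated molecules at ωB97M-V/def2-TZVP//B3LYP-D3(BJ)/def2-SVP in the gas phase for the cyclopropyl member, 13.5 kcal/mol, is higher than that for the acetyl member, 12.0 kcal/mol. The blind forecast of 1.5 kcal/mol for the gap by which the acetyl member would lie below the other, both barriers taken in electronic energy above the separated molecules at ωB97M-V/def2-TZVP//B3LYP-D3(BJ)/def2-SVP in the gas phase, came out exactly right, which counts as a hit. Going from the acetyl group to the cyclopropyl group on C2, the barrier in electronic energy above the separated molecules at ωB97M-V/def2-TZVP//B3LYP-D3(BJ)/def2-SVP in the gas phase of the cyclopropyl member lies 1.5 kcal/mol above that of the acetyl member.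

Now the transition states themselves. In both members the reacting atoms form a ring of five atoms. In the acetyl member the carbonyl group on C2 stands s-trans, with its oxygen on the side of its bond to C2 away from the double bond C2-N8. The bonds to ask about are C2-C5, with the varied group on one of its atoms, and O4-C9, on the other side of the ring. Bond orders are Wiberg bond orders in the IAO basis, at B3LYP-D3(BJ)/def2-SVP. Set side by side, the two members are about the same in the C2-C5 distance, the O4-C9 distance, the mean share of their change in bond order that the two forming bonds have made and the synchronicity, all at the transition state. On the position along the path, the transition state is early in both members.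

Next comes the end of the step. Each product is a five-membered ring of N8, O4, C9, C5 and C2, drawn as `CC(=O)[C@H]1C=CON1C` and `CN1OC=C[C@H]1C1CC1`. For these two products, the reaction energy in electronic energy between the separate, relaxed molecules of the two sides at ωB97M-V/def2-TZVP//B3LYP-D3(BJ)/def2-SVP in the gas phase for the acetyl member, -50.4 kcal/mol, and that for the cyclopropyl member, -50.3 kcal/mol, are about the same. A final look at the two barriers comes from the geometry calculations themselves, where the barrier in electronic energy above the separated molecules at B3LYP-D3(BJ)/def2-SVP in the gas phase for the acetyl member, 8.6 kcal/mol, and that for the cyclopropyl member, 9.1 kcal/mol, are about the same.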